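As drawn, `N#CC[N:3]=[N+:4]=[N-:9].CC(C)O[CH:2]=[C:8](C)C>>CC(C)O[C@H:2]1[N:9]=[N:4][N:3](CC#N)[C:8]1(C)C` puts a cyanomethyl group on N3 of the azide, an isopropoxy group on C2 of the alkene and two methyl groups on C8. N3-C8 and N9-C2 form, and C8-C2 and N3-N4 drop to single bonds. The product is a ring of five atoms: C2, N9, N4, N3 and C8. As drawn, from left to right, this step is a 1,3-dipolar cycloaddition of an azide to an alkene.

The forecaster reasoned that the isopropoxy group made the alkene electron rich. It reasoned, mistakenly, that the cyanomethyl group made N3 the electrophilic end of the azide, when that end is in fact the terminal nitrogen, N9. On that premise, such a pairing of partners would be well matched. The forecaster thought that the substituents on C8 and N3 would push the barrier up, since N3-C8 joined two substituted centres. The forecaster expected a clearly favourable reaction energy because two pi bonds would turn into single bonds. That gain should be tempered by the substituted ring and by the lost conjugation of the enol ether.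

Unless the sentence names something else, read every energy as electronic energy at ωB97M-V/def2-TZVP on geometries from B3LYP-D3(BJ)/def2-SVP in the gas phase and every barrier as measured from the separated molecules. The calculation finds a barrier that comes to 20.4 kcal/mol in electronic energy above the separated molecules at ωB97M-V/def2-TZVP//B3LYP-D3(BJ)/def2-SVP in the gas phase. The blind forecast of 20.0 kcal/mol for the barrier in electronic energy above the separated molecules at ωB97M-V/def2-TZVP//B3LYP-D3(BJ)/def2-SVP in the gas phase came out 0.4 kcal/mol too low, which counts as a hit.

The reactant end of the path offers a second starting point, with a barrier that comes to 26.0 kcal/mol in electronic energy above the complex of the two partners at ωB97M-V/def2-TZVP//B3LYP-D3(BJ)/def2-SVP in the gas phase. Counted from the complex of the two partners the barrier in electronic energy at B3LYP-D3(BJ)/def2-SVP in the gas phase is 7.4 kcal/mol higher than counted from the separated molecules. The depth of the complex is no sharp number here: in a double-zeta basis close partners borrow each other's basis functions, and that lowers both the complex and the transition state by a few kcal/mol against the separated molecules.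

The level of theory is the next thing to vary. On the geometries optimised at B3LYP-D3(BJ)/def2-SVP, the saddle point's and those of the minima on both sides, the barrier in electronic energy above the separated molecules in the gas phase comes to 13.0 kcal/mol at B3LYP-D3(BJ)/def2-SVP, 13.7 kcal/mol at PBE0-D3(BJ)/def2-SVP, 17.8 kcal/mol at ωB97X-D/def2-SVP, 22.2 kcal/mol at ωB97X-D/def2-TZVP and 20.4 kcal/mol at ωB97M-V/def2-TZVP. Taking one method at a time, going from B3LYP-D3(BJ)/def2-SVP to PBE0-D3(BJ)/def2-SVP//B3LYP-D3(BJ)/def2-SVP, in electronic energy in the gas phase, moves the barrier, counted from the separated molecules, by 0.7 kcal/mol: the two values count as about the same. The next comparison runs on the same geometries: going from B3LYP-D3(BJ)/def2-SVP to ωB97X-D/def2-SVP//B3LYP-D3(BJ)/def2-SVP, in electronic energy in the gas phase, raises the barrier, counted from the separated molecules, by 4.8 kcal/mol. With the triple-zeta basis in place, going from B3LYP-D3(BJ)/def2-SVP to ωB97X-D/def2-TZVP//B3LYP-D3(BJ)/def2-SVP, in electronic energy in the gas phase, raises the barrier, counted from the separated molecules, by 9.2 kcal/mol.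

Solvent enters last: going from the gas phase to a conductor-like polarizable continuum model of acetonitrile at B3LYP-D3(BJ)/def2-SVP, in electronic energy, raises the barrier, counted from the separated molecules, by 1.6 kcal/mol. With the other model of that solvent, going from the gas phase to the SMD (solvation model based on density) continuum model of acetonitrile at B3LYP-D3(BJ)/def2-SVP, in electronic energy, moves the barrier, counted from the separated molecules, by 0.2 kcal/mol: the two values count as about the same. The second solvent comes next: going from the gas phase to a conductor-like polarizable continuum model of toluene at B3LYP-D3(BJ)/def2-SVP, in electronic energy, moves the barrier, counted from the separated molecules, by 0.9 kcal/mol: the two values count as about the same, and going from the gas phase to the SMD (solvation model based on density) continuum model of toluene at B3LYP-D3(BJ)/def2-SVP, in electronic energy, moves the barrier, counted from the separated molecules, by 0.5 kcal/mol: the two values count as about the same.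

The path also has an end. The calculation yields a reaction energy of -22.7 kcal/mol in electronic energy between the minima at the two ends of the path at B3LYP-D3(BJ)/def2-SVP in the gas phase. The step closes with a reaction energy of -27.6 kcal/mol in electronic energy between the minima at the two ends of the path at ωB97M-V/def2-TZVP//B3LYP-D3(BJ)/def2-SVP in the gas phase. The overall balance is a reaction energy of -33.9 kcal/mol in electronic energy between the separate, relaxed molecules of the two sides at ωB97M-V/def2-TZVP//B3LYP-D3(BJ)/def2-SVP in the gas phase. The blind forecast of -27.0 kcal/mol for the reaction energy in electronic energy between the separate, relaxed molecules of the two sides at ωB97M-V/def2-TZVP//B3LYP-D3(BJ)/def2-SVP in the gas phase came out 6.9 kcal/mol too high.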